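Two bonds have to be made in `O=[C:8]=[C:6](F)F.CC[C:9]#[C:2]Cl>>CC[C:9]1=[C:2](Cl)[C:8](=O)[C:6]1(F)F`: C6-C9 and C8-C2. As drawn, from left to right, this step is a [2+2] cycloaddition of a ketene with an alkyne to a cyclobutenone. C6-C8 is a double bond in the ketene and drops to a single bond in the ring. C2-C9 is a triple bond in the alkyne and is the double bond of the ring on the right of the arrow.

Take the two partners one at a time. In the ketene `O=[C:8]=[C:6](F)F`, C8 carries the oxygen and C6 carries both fluorines. In the alkyne `CC[C:9]#[C:2]Cl`, C9 carries the ethyl group and C2 carries the chlorine. The two ends of each partner differ. As drawn, the carbon with the fluorines goes to the carbon with the ethyl group, and the carbon with the oxygen goes to the carbon with the chlorine. The product `CC[C:9]1=[C:2](Cl)[C:8](=O)[C:6]1(F)F` holds a four-membered ring. Going round it, C6 is joined to C8, C8 to C2, C2 to C9 and C9 back to C6. Every substituent stays on the carbon it started on: the fluorines on C6, the oxygen on C8, the chlorine on C2, the ethyl group on C9.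

That is all the drawing can tell me; the rest has to come from the calculation. For the bonds, bond orders are Wiberg bond orders in the IAO basis. For the energies, unless something else is named, an energy here is an electronic energy at B3LYP-D3(BJ)/def2-SVP in the gas phase and a barrier is counted from the complex of the two partners.

Where does the transition state lie? The transition state is reached at 13% of the stretch of the path in which the bonds change. The atoms to look at there are C8 and C2 on one side, C6 and C9 on the other. In the calculation, at 13% of the stretch of the path in which the bonds change, the electronic energy at B3LYP-D3(BJ)/def2-SVP in the gas phase is 7.9 kcal/mol above the complex of the two partners, with C6-C9 at 2.78 Å (bond order 0.07), C8-C2 at 1.98 Å (0.33).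

How high is the barrier? The computed answer is a 7.9 kcal/mol barrier at B3LYP-D3(BJ)/def2-SVP in the gas phase, in electronic energy, above the complex of the two partners. Beside it stands a 10.2 kcal/mol barrier at ωB97M-V/def2-TZVP//B3LYP-D3(BJ)/def2-SVP in the gas phase, in electronic energy, above the complex of the two partners.

How far along are the bonds at that saddle point, counted by bond order? At the transition state the two forming bonds stand, on average, at 20% of their change in bond order; under 40% counts as early and over 60% as late, so it is early; the per cent of the stretch measures something else, the place on the way.

Do C6-C9 and C8-C2 change together or one after the other? Along the path C8-C2 changes before C6-C9. At which points of the way does each bond get to the middle of its change? C8-C2 reaches half of its change at 18% of the stretch of the path in which the bonds change, and C6-C9 reaches half of its change at 68% of that stretch. The path runs in two stages through a single transition state, with no minimum between them.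

Now go on to C6 and C9, and take C8 and C2 along with them. The calculation finds that at 98% of the stretch of the path in which the bonds change, the electronic energy at B3LYP-D3(BJ)/def2-SVP in the gas phase is 39.0 kcal/mol below the complex of the two partners, with C6-C9 at 1.68 Å (bond order 0.86), C8-C2 at 1.48 Å (0.98). The path goes on beyond the point at 98% of that stretch: the energy there is still 36.7 kcal/mol above the minimum at the product end of the path. For the whole step, the calculation gives a -75.7 kcal/mol reaction energy at B3LYP-D3(BJ)/def2-SVP in the gas phase, in electronic energy, between the minima at the two ends of the path.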